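Let us begin with what the forecaster has on the board: the drawn structures and the two bonds that change. What it cannot see is any energy or any distance at the saddle point. We write the step out: `c1[n:8]c2c(OC)ccc(OC)c2cn1.[Br:4][CH2:5]c1ccc(cc1)F>>[n+:8]1(cncc2c1c(ccc2OC)OC)[CH2:5]c1ccc(cc1)F.[Br-:4]`. The change drawn is a displacement of halide from an alkyl halide by the ring nitrogen of a pyridine-type ring. Reading the drawing, N8 is a ring nitrogen of the substrate, and C5 is the methylene carbon of the fluorobenzyl bromide, bonded to Br4 and to the fluorinated ring. N8-C5 forms and C5-Br4 breaks. The reactants are two neutral molecules, and the products are a cation with its positive charge on N8 and a bromide anion.

Now the forecaster's reasoning. The forecaster reasoned that a cation and an anion would form with nothing to stabilise the growing separation of charge. It expected a high barrier for that reason. The forecaster argued that the ring on C5 should conjugate with the nearly planar carbon and lower the electronic barrier. The forecaster judged the second ring nitrogen to weaken the nucleophile, and it thought the two methoxy groups would return some electron density. The forecaster expected the methoxy group beside the ring fusion to hinder the approach of the benzyl group and raise the barrier. It reasoned that attractive contact within the large assembly would give some of that back. It reasoned that combining two molecules into one at standard pressure would add a further free-energy cost. The forecaster reasoned that ion-pair character would demand substantial departure of the bromine, so it expected C5-Br4 to be stretched well beyond its normal length. The forecaster expected N8-C5 to stay clearly beyond its final length, and it thought the benzylic help and the hindered approach would keep that distance long.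

Now we turn to the calculation. Behind both geometries and energies stands OrbMol v2 (a neural network potential). Barriers start from the isolated molecules, as gas-phase free energy (298 K and 1 atm, low modes treated after Grimme), if nothing else is said. For this step we arrive at a barrier that comes to 42.2 kcal/mol. The blind forecast of 29.0 kcal/mol for the barrier lies 13.2 kcal/mol under the calculated value. The barrier comes from one starting conformer.

Next, the bonds at the saddle point. GFN2-xTB provided charges and Wiberg bond orders. The saddle point carries a bond order of 0.48 for N8-C5 in the transition structure and a bond order of 0.31 for C5-Br4.

Then the distances, beginning with the bond that breaks. The reactant has C5-Br4 of length 1.97 Å at the reactant end. Beside it we set the saddle point, with a C5-Br4 length of 2.69 Å in the transition structure. The forecast of 2.50 Å for C5-Br4 is 0.19 Å shorter than the calculated value.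

The bond that forms comes next. In the product we find N8-C5 of length 1.49 Å at the end of the path. The saddle point shows N8-C5 measuring 1.89 Å at the saddle point. The guess of 2.10 Å for N8-C5 is 0.21 Å longer than the calculated value. The potential stands in for ωB97M-V with def2-TZVPD.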